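The first reactant, `N[CH:2]1[CH2:9]O1`, is a three-membered ring of one oxygen and two carbons. C2 carries the ring oxygen, an amino group and one hydrogen. C9 is a methylene carbon bonded to the same oxygen and to C2. The second reactant, `[CH-:3]=[N+:7]=[CH2:5]`, is a chain of three heavy atoms in which the central N7, drawn with a formal positive charge, stands between C3, drawn with a formal negative charge and one hydrogen, and the methylene carbon C5. The labelled equation is `N[CH:2]1O[CH2:9]1.[CH-:3]=[N+:7]=[CH2:5]>>N[CH:2]1O[CH2:9][CH2:5][N:7]=[CH:3]1`. Setting the reactants beside the product `N[CH:2]1[CH:3]=[N:7][CH2:5][CH2:9]O1` shows what has to change. C2-C3 forms, C9-C5 forms, and C2-C9 breaks, so the three-atom chain is inserted between the two ring carbons and a six-membered ring results. The oxygen stays bonded to both C2 and C9 in the product. The reacting atoms C2, C3, N7, C5 and C9 make up a ring of five atoms at the saddle point.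

The forecaster reasoned that the two heteroatom groups on C2 would support cation-like character at that carbon when the ring bond stretches. It reasoned that the carbanion-like C3 would then bond to C2, while C9 would be taken up by C5. The forecaster concluded that C2-C9 would therefore be further along than C2-C3 at the transition state, and that the breaking bond would be clearly stretched while C2-C3 would still be long. The forecaster argued that giving up a carbon-carbon single bond and disturbing the bonding within the three-atom chain would cost energy which the new bonds would only later repay, so it expected a high barrier.

What does the geometry of the saddle point look like? The calculation gives C2-C3 at 2.25 Å and C9-C5 at 2.26 Å and C2-C9 at 1.81 Å at the transition state. For the forming bond at the substituted carbon, the forecast of 2.25 Å for C2-C3 came out exactly right, which counts as a hit. For the breaking ring bond, the forecast of 1.95 Å for C2-C9 came out 0.14 Å too long, which counts as a hit.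

Distances alone do not say how far a bond has changed, and a second measure is needed: bond orders are Wiberg bond orders in the IAO basis and charges are IAO charges, at B3LYP-D3(BJ)/def2-SVP on the data set's geometries. By this measure the calculation gives C2-C3 with a bond order of 0.33 at the transition state, C9-C5 with a bond order of 0.37 and C2-C9 with a bond order of 0.60. Expressed as shares of each bond's change, C2-C3 stands at 34% of its change in bond order, and C9-C5 stands at 37% of its change in bond order. For the ring bond, C2-C9 stands at 40% of its change in bond order. Comparing the two forming bonds, at the transition state, C9-C5 and C2-C3 are about equally far along. Comparing the breaking bond with its neighbour at the methylene carbon, at the transition state, C2-C9 and C9-C5 are about equally far along. On the pair that the forecast addressed, the blind forecast that C2-C9 would be further along than C2-C3 at the transition state has the numbers leaning in its favour: they put C2-C9 ahead, though not by enough on every measure for a firm call. The calculation also gives a synchronicity of 0.96 at the transition state. As for the place of the saddle point between the two sides, the transition state is early.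

Do the charges show the polarisation pictured at the ring carbons? The calculation gives C2 with a charge of 0.14 e at the transition state and C9 with a charge of -0.11 e. On the chain it gives C3 with a charge of -0.07 e and C5 with a charge of -0.23 e.

The remaining questions concern energy, and a convention has to be fixed: unless something else is named, an energy here is an electronic energy at B3LYP-D3/TZVP in the gas phase, and a barrier is counted from the separate reactants, each as the data set optimised it on its own. The energies are the RGD1 data set's own, at B3LYP-D3/TZVP; the set assigned the saddle point to this reaction with a trained classifier and reports no path followed from it at a DFT level; bond orders and charges are ours, at B3LYP-D3(BJ)/def2-SVP on the data set's geometries. How high is the climb? The calculation gives a barrier of 51.6 kcal/mol in electronic energy at B3LYP-D3/TZVP in the gas phase (above the separate reactants, each as the data set optimised it on its own). Held against this value, the blind forecast of 32.0 kcal/mol for the barrier in electronic energy at B3LYP-D3/TZVP in the gas phase (above the separate reactants, each as the data set optimised it on its own) came out 19.6 kcal/mol too low. For the two sides of the equation the calculation gives a reaction energy of -70.2 kcal/mol in electronic energy at B3LYP-D3/TZVP in the gas phase (between the molecules of the two sides, each as the data set optimised it on its own). For the way back, the opening of the six-membered ring, it gives a reverse barrier of 121.9 kcal/mol in electronic energy at B3LYP-D3/TZVP in the gas phase (above the product as the data set optimised it on its own).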